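`CC[CH:8]=[N+:3]=[N-:2].COC[CH:1]=[S:9]`

Student: How do I follow this reaction from the drawn structures through to the new ring?

Tutor: Let us take it slowly, and begin with the ring of five reacting atoms: C8, N3, N2, C1 and S9. Here is the reaction as drawn: `CC[CH:8]=[N+:3]=[N-:2].COC[CH:1]=[S:9]>>CC[C@@H:8]1[N:3]=[N:2][C@@H:1](COC)[S:9]1`. As drawn, from left to right, this step is a 1,3-dipolar cycloaddition of a diazo compound to a thiocarbonyl group.

Now read the left side atom by atom. C8 carries the ethyl group and one hydrogen, and it is doubly bonded to N3. N3 bears the positive formal charge and is doubly bonded to N2, which bears the negative formal charge. In the other partner, C1 carries the methoxymethyl group and one hydrogen, and it is doubly bonded to S9.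

On the right, walk round the ring. C8 is bonded to N3, N3 to N2, N2 to C1, C1 to S9, and S9 back to C8. The formal charges are gone, and N3 and N2 are joined by a double bond. S9 now has two carbon neighbours, C1 and C8. Two bonds form: C8-S9 and N2-C1. C8-N3 drops to a single bond, and so does S9-C1.

The drawing tells you which bonds change. For heights and distances we turn to the calculation. What follows is electronic energy at B3LYP-D3(BJ)/def2-SVP in the gas phase, with each barrier counted from the complex of the two partners, wherever nothing else is named. The bond orders are of Wiberg's kind, in the IAO basis. Three things are open, and we will take them in turn as we walk along the path.

Where on the path does the transition state lie? 35% of the stretch of the path in which the bonds change lies before the transition state.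

The two bonds to watch are C8-S9 and N2-C1. 35% of the way along the stretch of the path in which the bonds change, the electronic energy at B3LYP-D3(BJ)/def2-SVP in the gas phase lies 2.3 kcal/mol above the complex of the two partners; C8-S9 measures 2.51 Å (bond order 0.29), N2-C1 measures 2.30 Å (0.28). The climb comes out as a 2.3 kcal/mol barrier at B3LYP-D3(BJ)/def2-SVP in the gas phase, in electronic energy, above the complex of the two partners. Beside it stands a 3.2 kcal/mol barrier at ωB97M-V/def2-TZVP//B3LYP-D3(BJ)/def2-SVP in the gas phase, in electronic energy, above the complex of the two partners.

How much of their change have the two new bonds made at the transition state? The two forming bonds have made 24% of their change in bond order at the transition state, on average: by that measure (under 40% early, over 60% late) it is early; where it lies on the way, in per cent of the stretch, is another measure.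

Do C8-S9 and N2-C1 change together, or one after the other? Along the path C8-S9 and N2-C1 change together. C8-S9 has made half of its change by 53% of the stretch of the path in which the bonds change, and N2-C1 has made half of its change by 57% of that stretch. The path runs in one stage.

Now look once more at C8-S9 and N2-C1, this time past the barrier. 100% of the way along the stretch of the path in which the bonds change, the electronic energy at B3LYP-D3(BJ)/def2-SVP in the gas phase lies 24.1 kcal/mol below the complex of the two partners; C8-S9 measures 1.96 Å (bond order 0.90), N2-C1 measures 1.53 Å (0.95).

From the point at 100% of that stretch the energy has 4.5 kcal/mol yet to fall to the minimum at the product end of the path. The calculation gives a -28.6 kcal/mol reaction energy at B3LYP-D3(BJ)/def2-SVP in the gas phase, in electronic energy, between the minima at the two ends of the path. For steps of this kind the more reliable ωB97M-V/def2-TZVP puts the reaction energy about 8 kcal/mol lower than B3LYP-D3(BJ)/def2-SVP does, which would make it about -37 kcal/mol for this step.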